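Question: for the rearrangement `[H]/[N:8]=[N+:2](/[C-:4]=C)[C:9](=C)C=C>>[H]/[N:8]=[N:2]/[C:4](=C)[C:9](=C)C=C`, how high is the barrier when one and the same set of optimised structures is evaluated at several levels of theory?

Answer. The bond to be made is C4-C9, a new bond between two carbon atoms, and the bond to be given up is C9-N2, which breaks. In the reactant `[H]/[N:8]=[N+:2](/[C-:4]=C)[C:9](=C)C=C` the nitrogen N2 carries a formal positive charge and holds three partners: the nitrogen N8, the carbon C4 and the carbon C9. C4 carries the formal negative charge and is the inner carbon of a vinyl unit. C9 is the inner carbon of a butadienyl group. The two carbons that are to be joined are thus both attached to the same nitrogen, and the butadienyl group moves from N2 to its neighbour C4. In the product `[H]/[N:8]=[N:2]/[C:4](=C)[C:9](=C)C=C` the formal charges are gone, N2 keeps only N8 and C4 as partners, and C4 is bonded to C9, so that the carbon chain now runs unbroken from the vinyl unit into the butadienyl group. The double bond between N2 and N8 is drawn in both structures, and the hydrogen stays on N8.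

The saddle point and the minima on either side of it were optimised at B3LYP-D3(BJ)/def2-SVP in the gas phase; the remaining levels are single points on those structures. What stays open from the drawing alone? How high is the climb from the reactant to the saddle point at the level of the geometry, and what does each of the remaining levels make of it? What does the dispersion term contribute? A word on the convention comes before the energies: barriers are counted from the minimum at the reactant end of the path; unless something else is named they are given in electronic energy, in the gas phase, at B3LYP-D3(BJ)/def2-SVP.

For the barriers, keeping the structures of the saddle point and of the minima on both sides as B3LYP-D3(BJ)/def2-SVP gave them, the barrier in electronic energy above the minimum at the reactant end of the path in the gas phase is 32.3 kcal/mol at B3LYP-D3(BJ)/def2-SVP, 31.9 kcal/mol at B3LYP/def2-SVP, 31.5 kcal/mol at M06-2X/def2-TZVP and 32.7 kcal/mol at ωB97M-V/def2-TZVP.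

The energy of the whole step comes next, taken in the same order of levels. At the level of the geometry the rearrangement has a reaction energy of -43.3 kcal/mol in electronic energy between the minima at the two ends of the path at B3LYP-D3(BJ)/def2-SVP in the gas phase. With the dispersion term left out, the result is a reaction energy of -42.8 kcal/mol in electronic energy between the minima at the two ends of the path at B3LYP/def2-SVP//B3LYP-D3(BJ)/def2-SVP in the gas phase. The first of the two single points with the other basis set yields a reaction energy of -47.0 kcal/mol in electronic energy between the minima at the two ends of the path at M06-2X/def2-TZVP//B3LYP-D3(BJ)/def2-SVP in the gas phase. The second yields a reaction energy of -48.1 kcal/mol in electronic energy between the minima at the two ends of the path at ωB97M-V/def2-TZVP//B3LYP-D3(BJ)/def2-SVP in the gas phase.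

Now the shifts of the barrier. As for the dispersion term, at B3LYP-D3(BJ)/def2-SVP, in electronic energy, the D3(BJ) dispersion term moves the barrier, counted from the minimum at the reactant end of the path, by 0.4 kcal/mol, which counts as about the same. For the next level in the row, set against B3LYP-D3(BJ)/def2-SVP, M06-2X/def2-TZVP//B3LYP-D3(BJ)/def2-SVP moves the barrier, counted from the minimum at the reactant end of the path, by 0.8 kcal/mol, which counts as about the same, both in electronic energy in the gas phase. For the remaining level, set against B3LYP-D3(BJ)/def2-SVP, ωB97M-V/def2-TZVP//B3LYP-D3(BJ)/def2-SVP moves the barrier, counted from the minimum at the reactant end of the path, by 0.4 kcal/mol, which counts as about the same, both in electronic energy in the gas phase.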